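I start with the ring of five reacting atoms at the saddle point of this step: `C/[N+:4]([O-:3])=[CH:7]/c1cccc(Cl)c1.C[C:6]#[C:9]C=O>>C[N:4]1[O:3][C:6](C)=[C:9](C=O)[C@@H:7]1c1cccc(Cl)c1`. Going round, the atoms are N4, O3, C6, C9 and C7. As drawn, from left to right, this step is a 1,3-dipolar cycloaddition of a nitrone to an alkyne.

I read the left side now. N4 carries a methyl group and the formal positive charge. O3 is bonded to N4 and carries the formal negative charge. C7 is double-bonded to N4 and bears a hydrogen and a benzene ring with a chlorine on it. In the other molecule, C6 and C9 share a triple bond. C6 carries a methyl group and C9 an aldehyde group.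

On the right side I count two new bonds. C7-C9 forms. O3-C6 forms. C7-N4 drops to a single bond. C9-C6 drops to a double bond. The product holds a five-membered ring with N4, O3, C6, C9 and C7 in it.

That settles the structures. Now the open questions. How high is the barrier? What does the reaction energy come to? How far do these two numbers differ from level to level? I take them one at a time.

I fix my terms here: the level is B3LYP-D3(BJ)/def2-SVP in the gas phase, the energies are given in electronic energy and a barrier is counted from the separated molecules, unless something else is named. The saddle point and the minima on both sides were optimised at B3LYP-D3(BJ)/def2-SVP. Every other level below is a single point on those geometries.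

I begin with the geometry's own level. The calculation gives a 6.2 kcal/mol barrier above the separated molecules, in electronic energy at B3LYP-D3(BJ)/def2-SVP in the gas phase. Beside it stands a reaction energy that comes to -54.0 kcal/mol between the separate, relaxed molecules of the two sides, in electronic energy at B3LYP-D3(BJ)/def2-SVP in the gas phase.

Two other levels carry the same basis set as that one, and I take them now. The step comes out with a 15.7 kcal/mol barrier above the separated molecules, in electronic energy at B3LYP/def2-SVP//B3LYP-D3(BJ)/def2-SVP in the gas phase. I note a reaction energy that comes to -45.0 kcal/mol between the separate, relaxed molecules of the two sides, in electronic energy at B3LYP/def2-SVP//B3LYP-D3(BJ)/def2-SVP in the gas phase. In electronic energy in the gas phase, the change from B3LYP-D3(BJ)/def2-SVP to B3LYP/def2-SVP//B3LYP-D3(BJ)/def2-SVP raises the barrier, counted from the separated molecules, by 9.5 kcal/mol.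

On to the second of the pair. Here I have an 8.2 kcal/mol barrier above the separated molecules, in electronic energy at ωB97X-D/def2-SVP//B3LYP-D3(BJ)/def2-SVP in the gas phase. With it goes a reaction energy that comes to -60.3 kcal/mol between the separate, relaxed molecules of the two sides, in electronic energy at ωB97X-D/def2-SVP//B3LYP-D3(BJ)/def2-SVP in the gas phase. In electronic energy in the gas phase, the change from B3LYP-D3(BJ)/def2-SVP to ωB97X-D/def2-SVP//B3LYP-D3(BJ)/def2-SVP raises the barrier, counted from the separated molecules, by 2.0 kcal/mol.

Two levels remain, each with a basis set of its own. I write down a 9.1 kcal/mol barrier above the separated molecules, in electronic energy at M06-2X/6-311+G(d,p)//B3LYP-D3(BJ)/def2-SVP in the gas phase. Its partner is a reaction energy that comes to -54.8 kcal/mol between the separate, relaxed molecules of the two sides, in electronic energy at M06-2X/6-311+G(d,p)//B3LYP-D3(BJ)/def2-SVP in the gas phase. In electronic energy in the gas phase, the change from B3LYP-D3(BJ)/def2-SVP to M06-2X/6-311+G(d,p)//B3LYP-D3(BJ)/def2-SVP raises the barrier, counted from the separated molecules, by 2.9 kcal/mol.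

One level is left. The computed step has a 9.4 kcal/mol barrier above the separated molecules, in electronic energy at ωB97M-V/def2-TZVP//B3LYP-D3(BJ)/def2-SVP in the gas phase. I set down a reaction energy that comes to -56.6 kcal/mol between the separate, relaxed molecules of the two sides, in electronic energy at ωB97M-V/def2-TZVP//B3LYP-D3(BJ)/def2-SVP in the gas phase. In electronic energy in the gas phase, the change from B3LYP-D3(BJ)/def2-SVP to ωB97M-V/def2-TZVP//B3LYP-D3(BJ)/def2-SVP raises the barrier, counted from the separated molecules, by 3.2 kcal/mol.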